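Which bonds change in `C[C:4]#[N+:6][CH-:8]/[CH:10]=[C:7](/c1cccc(C(F)(F)F)c1)[CH3:2]>>C/[CH:4]=[N:6]/[CH:8]=[CH:10]\[C:7](c1cccc(C(F)(F)F)c1)=[CH2:2]`? H2-C4 forms and H2-C2 breaks. C2 is the methyl carbon on C7. C7 also carries the aryl ring with the trifluoromethyl group, and C10 joins it to C8. C8 bears the formal negative charge and N6 the positive one. C4 is bonded to N6 and carries a methyl group. Around the chain, C2-C7 rises to a double bond, C7-C10 drops to a single bond, C10-C8 rises to a double bond and C4-N6 drops from a triple to a double bond. The step drawn here, read from left to right, is a [1,6] shift of hydrogen from a methyl group, cis to the dipole on the far carbon of the vinyl group, to the nitrile carbon of a C-vinyl nitrile ylide, giving a 2-azatriene.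

I commit to one set of structures. The saddle point and the minima on both sides were optimised at B3LYP-D3(BJ)/def2-SVP. Every other level is a single point on those geometries. How high is the barrier for H2 on its way from C2 to C4 at each level? What does the reaction energy come to at each? How far apart do the numbers stand?

I need an energy now. What follows is electronic energy at B3LYP-D3(BJ)/def2-SVP in the gas phase, with each barrier counted from the reactant at its lowest located minimum, wherever nothing else is named. The geometry's own level has a barrier that comes to 12.7 kcal/mol in electronic energy above the reactant at its lowest located minimum at B3LYP-D3(BJ)/def2-SVP in the gas phase. I start by taking the dispersion term away, and that single point gives a barrier that comes to 15.0 kcal/mol in electronic energy above the reactant at its lowest located minimum at B3LYP/def2-SVP//B3LYP-D3(BJ)/def2-SVP in the gas phase. Next comes another functional, with its two basis sets in turn. The first of them gives a barrier that comes to 13.8 kcal/mol in electronic energy above the reactant at its lowest located minimum at M06-2X/6-31G(d)//B3LYP-D3(BJ)/def2-SVP in the gas phase. The second gives a barrier that comes to 14.5 kcal/mol in electronic energy above the reactant at its lowest located minimum at M06-2X/6-311+G(d,p)//B3LYP-D3(BJ)/def2-SVP in the gas phase. My last functional gives a barrier that comes to 13.9 kcal/mol in electronic energy above the reactant at its lowest located minimum at ωB97M-V/def2-TZVP//B3LYP-D3(BJ)/def2-SVP in the gas phase.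

Now the reaction energies, in the same order. The geometry's own level has a reaction energy that comes to -20.0 kcal/mol in electronic energy between the reactant and the product, each at its lowest located minimum at B3LYP-D3(BJ)/def2-SVP in the gas phase. With the dispersion term taken away I get a reaction energy that comes to -17.1 kcal/mol in electronic energy between the reactant and the product, each at its lowest located minimum at B3LYP/def2-SVP//B3LYP-D3(BJ)/def2-SVP in the gas phase. The next single point gives a reaction energy that comes to -23.4 kcal/mol in electronic energy between the reactant and the product, each at its lowest located minimum at M06-2X/6-31G(d)//B3LYP-D3(BJ)/def2-SVP in the gas phase. Its partner with the second basis set gives a reaction energy that comes to -23.8 kcal/mol in electronic energy between the reactant and the product, each at its lowest located minimum at M06-2X/6-311+G(d,p)//B3LYP-D3(BJ)/def2-SVP in the gas phase. The last one gives a reaction energy that comes to -25.7 kcal/mol in electronic energy between the reactant and the product, each at its lowest located minimum at ωB97M-V/def2-TZVP//B3LYP-D3(BJ)/def2-SVP in the gas phase.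

That leaves the barrier shifts, and I keep the same order. The dispersion term comes up again here. At B3LYP-D3(BJ)/def2-SVP, in electronic energy, the D3(BJ) dispersion term lowers the barrier, counted from the reactant at its lowest located minimum, by 2.3 kcal/mol. I move on to the next functional. Set against B3LYP-D3(BJ)/def2-SVP, M06-2X/6-31G(d)//B3LYP-D3(BJ)/def2-SVP raises the barrier, counted from the reactant at its lowest located minimum, by 1.1 kcal/mol; both barriers are in electronic energy in the gas phase. Now its second basis set. Set against B3LYP-D3(BJ)/def2-SVP, M06-2X/6-311+G(d,p)//B3LYP-D3(BJ)/def2-SVP raises the barrier, counted from the reactant at its lowest located minimum, by 1.8 kcal/mol; both barriers are in electronic energy in the gas phase. One level remains. Set against B3LYP-D3(BJ)/def2-SVP, ωB97M-V/def2-TZVP//B3LYP-D3(BJ)/def2-SVP raises the barrier, counted from the reactant at its lowest located minimum, by 1.2 kcal/mol; both barriers are in electronic energy in the gas phase.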